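A: Take `c1coc(-[c:10]2cc[c:9]([O:11][CH2:7][CH:2]=[CH2:4])[cH:6][cH:12]2)c1`. O11 sits on ring carbon C9 and carries the allyl group through its methylene carbon C7. C2 is the middle carbon of that group and C4 its far end. C6 is the ring carbon next to C9 and bears a hydrogen. The furyl group stands on C10, across the ring from C9.

B: What does the drawing ask of those atoms?

A: Here is the step: `c1coc(-[c:10]2cc[c:9]([O:11][CH2:7][CH:2]=[CH2:4])[cH:6][cH:12]2)c1>>C1=C[C:10](c2ccco2)=[CH:12][C@H:6]([CH2:4][CH:2]=[CH2:7])[C:9]1=[O:11]`. C6-C4 forms and O11-C7 breaks. Around them, C9-O11 rises to a double bond, C7-C2 rises to a double bond and C2-C4 drops to a single bond. In the ring, C6-C9 and C6-C12 drop to single bonds and C12-C10 rises to a double bond. The allyl group ends on C6 and C9 becomes a ketone carbon.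

B: Where is the fork, if the same bonds change on both paths?

A: In the name of each path: boat and chair. At the boat saddle point, the six atoms of the ring in which the bonds form and break lie roughly as in the boat form of cyclohexane. At the chair saddle point they lie roughly as in its chair form. The products are `[CH2:7]=[CH:2][CH2:4][C@H:6]1[CH:12]=[C:10](c2ccco2)C=C[C:9]1=[O:11]` on the boat path and `[CH2:7]=[CH:2][CH2:4][C@@H:6]1[CH:12]=[C:10](c2ccco2)[CH:8]=[CH:1][C:9]1=[O:11]` on the chair path, drawn with opposite configurations at C6. These are mirror images, and the hand drawn is arbitrary: the reactant is achiral, so each path gives both enantiomers.

B: What would one expect from the structures alone?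

A: The forecaster reasoned that the unsubstituted allyl group would bring nothing to tip the balance. It argued that the furyl group would act on both paths alike. The forecaster reasoned that the boat would eclipse C2 with C9 and the developing carbonyl oxygen. The forecaster thought that the flat ring would limit the pucker of the chair. The forecaster expected that the chair path would have the lower barrier. It guessed a figure for the gap as well. The level is ωB97M-V/def2-TZVP//B3LYP-D3(BJ)/def2-SVP in the gas phase, the energies are given in electronic energy and a barrier is counted from the reactant at its lowest located minimum, unless something else is named. As to the ordering of the two barriers, the blind forecast that the chair path would have the lower barrier holds: the barrier in electronic energy above the reactant at its lowest located minimum at ωB97M-V/def2-TZVP//B3LYP-D3(BJ)/def2-SVP in the gas phase on the boat path, 44.9 kcal/mol, is higher than that on the chair path, 40.2 kcal/mol. The blind forecast of 5.0 kcal/mol for the gap by which the chair path would lie below the other, both barriers taken in electronic energy above the reactant at its lowest located minimum at ωB97M-V/def2-TZVP//B3LYP-D3(BJ)/def2-SVP in the gas phase, came out 0.3 kcal/mol too large, which counts as a hit.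

B: So how do the two paths stand?

A: The chair path is favoured over the boat path, of the paths computed, and the barrier in electronic energy above the reactant at its lowest located minimum at ωB97M-V/def2-TZVP//B3LYP-D3(BJ)/def2-SVP in the gas phase of the chair path lies 4.7 kcal/mol below that of the boat path.

B: Then the saddle points themselves. What measure do we use for the bonds?

A: By bond order is meant the Wiberg bond order in the IAO basis, at B3LYP-D3(BJ)/def2-SVP. On that measure, the two paths are about the same in the mean share of their change in bond order that the two forming and breaking bonds have made, the share of its change in bond order that C6-C4 has made and the share of its change in bond order that O11-C7 has made, all at the transition state.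

B: Where do the transition states stand along the path?

A: The transition state is central in both paths.

B: Now the two changing bonds within each path. The boat?

A: At the boat transition state, O11-C7 is further along than C6-C4.

B: And the chair?

A: At the chair transition state, C6-C4 is less advanced than O11-C7.

B: What about the synchronicity?

A: The synchronicity at the boat transition state, 0.62, is smaller than that at the chair transition state, 0.69.

B: And the products, seen from the reactant?

A: The reaction energy in electronic energy between the reactant and the product, each at its lowest located minimum at ωB97M-V/def2-TZVP//B3LYP-D3(BJ)/def2-SVP in the gas phase on the boat path, 9.2 kcal/mol, and that on the chair path, 9.2 kcal/mol, are about the same.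

B: Last, the barriers at the level of the geometries?

A: The barrier in electronic energy above the reactant at its lowest located minimum at B3LYP-D3(BJ)/def2-SVP in the gas phase on the chair path, 34.1 kcal/mol, is lower than that on the boat path, 37.4 kcal/mol.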